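What happens to the step `[CH2:3]=[CH:1][O-:8].Br[C:6]1=[CH:5]CC[C:9]1=[O:10]>>Br[C:6]1=[C:9]([O-:10])CC[C@H:5]1[CH2:3][CH:1]=[O:8]` when the bromine on C6 is replaced by a methyl group, as in `[CH2:3]=[CH:1][O-:8].C[C:6]1=[CH:5]CC[C:9]1=[O:10]>>C[C:6]1=[C:9]([O-:10])CC[C@H:5]1[CH2:3][CH:1]=[O:8]`?

Begin with the drawn structures at the reacting atoms. In `[CH2:3]=[CH:1][O-:8]`, C3 is the methylene end of a carbon-carbon double bond, C1 carries O8, and O8 bears the formal negative charge. In `[O:10]=[C:9]1CC[CH:5]=[C:6]1Br`, C5 is the ring carbon with one hydrogen and is doubly bonded to C6. C6 is in turn bonded to the ketone carbon C9, which carries O10. The partner `C[C:6]1=[CH:5]CC[C:9]1=[O:10]` differs only in the group on C6. The varied group therefore sits directly next to C5, the atom that gains the new bond.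

C3-C5 forms. C5-C6 drops to a single bond and C6-C9 rises to a double bond. C9-O10 drops to a single bond, C1-O8 rises to a double bond and C3-C1 drops to a single bond. The formal negative charge passes from O8 to O10.

The forecaster reasoned that the bromine on C6 would withdraw electrons by induction and make C5 more electrophilic. It thought that a methyl group on C6 would donate electrons and make C5 less electrophilic. It argued that bromine would also help carry the negative charge in the product, and that methyl would not. The forecaster expected the bromo member to have the lower barrier, and it guessed a definite width for the gap between the two barriers.

Unless something else is named, an energy here is an electronic energy at ωB97M-V/def2-TZVP on geometries from B3LYP-D3(BJ)/ma-def2-SVP (with p functions on hydrogen) in a conductor-like polarizable continuum model of dimethyl sulfoxide, and a barrier is counted from the separated molecules; the geometries were optimised in that medium too. As to direction in the calculation, the blind forecast that the bromo member would have the lower barrier holds: the barrier in electronic energy above the separated molecules at ωB97M-V/def2-TZVP//B3LYP-D3(BJ)/ma-def2-SVP (with p functions on hydrogen) in a conductor-like polarizable continuum model of dimethyl sulfoxide for the bromo member, 3.0 kcal/mol, is lower than that for the methyl member, 9.7 kcal/mol. Concerning the size of the gap, the blind forecast of 3.0 kcal/mol for the gap by which the bromo member would lie below the other, both barriers taken in electronic energy above the separated molecules at ωB97M-V/def2-TZVP//B3LYP-D3(BJ)/ma-def2-SVP (with p functions on hydrogen) in a conductor-like polarizable continuum model of dimethyl sulfoxide, came out 3.7 kcal/mol too small. The barrier in electronic energy above the separated molecules at ωB97M-V/def2-TZVP//B3LYP-D3(BJ)/ma-def2-SVP (with p functions on hydrogen) in a conductor-like polarizable continuum model of dimethyl sulfoxide of the bromo member lies 6.7 kcal/mol below that of the methyl member.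

Now the transition state of each member. Charges are IAO charges and bond orders are Wiberg bond orders in the IAO basis, at B3LYP-D3(BJ)/ma-def2-SVP (with p functions on hydrogen). The transition state of the bromo member is early, and the transition state of the methyl member is central.

The one new bond is C3-C5, and the atom beside the varied group is C5, the place to begin. The charge on C5 at the transition state of the methyl member, -0.04 e, and that at the transition state of the bromo member, -0.04 e, are about the same. The other end of the new bond is C3, on the attacking molecule. There the charge on C3 at the transition state of the bromo member, -0.47 e, is more negative than that at the transition state of the methyl member, -0.44 e.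

The bromo member ends in `[O:8]=[CH:1][CH2:3][C@@H:5]1CC[C:9]([O-:10])=[C:6]1Br` and the methyl member in `C[C:6]1=[C:9]([O-:10])CC[C@H:5]1[CH2:3][CH:1]=[O:8]`, each with the new C3-C5 bond, a double bond C6-C9 in the ring and the negative charge on O10. For the whole step, the reaction energy in electronic energy between the separate, relaxed molecules of the two sides at ωB97M-V/def2-TZVP//B3LYP-D3(BJ)/ma-def2-SVP (with p functions on hydrogen) in a conductor-like polarizable continuum model of dimethyl sulfoxide for the bromo member, -22.5 kcal/mol, is lower than that for the methyl member, -10.8 kcal/mol.

How far does the effect hang on the level? The barrier in electronic energy above the separated molecules at B3LYP-D3(BJ)/ma-def2-SVP (with p functions on hydrogen) in a conductor-like polarizable continuum model of dimethyl sulfoxide for the bromo member, -1.6 kcal/mol, is lower than that for the methyl member, 4.5 kcal/mol.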